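What could the forecaster see? It saw the structures, the bonds that change, the level and the medium. It saw no number of the calculation. I start from the same drawing: `CCC[C:6](=O)[O:9]/[C:5](C)=[CH:4]\[C:1](CC)=[O:2]>>CCC[C:6](=O)[O:2]/[C:1](CC)=[CH:4]\[C:5](C)=[O:9]`.

As drawn, from left to right, this step is a 1,5-shift of an acyl group between the two oxygens of an enol ester of a 1,3-dicarbonyl compound.

I read the labels one at a time. C6 is the acyl carbon, with a propyl chain and a carbonyl oxygen. In the reactant it is bonded to O9. O9 stands on C5, and C5 carries the methyl group. C5 is double-bonded to C4. C4 is joined to C1, and C1 carries the ethyl group and the carbonyl oxygen O2. Now the changes. O2-C6 forms. O9-C6 breaks. C4-C5 drops to a single bond, and C1-C4 rises to a double bond. C5-O9 rises to a double bond. O2-C1 drops to a single bond. That reading is fixed, and I move on.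

Now the forecast. The forecaster reasoned that the two ends are almost the same molecule. It argued that they differ only in which carbon holds the ester oxygen. It concluded that the step should be close to thermoneutral. It expected a symmetric transition state, central in position. The forecaster expected both partial bonds at C6 to be long and alike. It guessed the bond to O2 to be marginally the longer one. The forecaster assumed that the migration would stop short of the midpoint on the forming side. For the barrier, the forecaster reasoned that C6 must give up its planar carbonyl conjugation. It pictured a pseudo-tetrahedral carbon between two partial bonds. It thought the conjugated chain should help by spreading charge. It expected a shift accessible with heat, yet slow.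

Now the calculation, bond by bond. I take the forming bond. The optimised structures have O2-C6 at 1.39 Å at the product end of the path and O2-C6 at 1.74 Å at the transition state.

The forecast of 1.98 Å for O2-C6 is 0.24 Å longer than the calculated value.

Next is the breaking bond. The calculation has O9-C6 at 1.39 Å at the reactant end of the path and O9-C6 at 1.76 Å at the transition state.

The forecast of 1.94 Å for O9-C6 is 0.18 Å longer than the calculated value.

I set the two side by side. O2-C6 at the transition state, 1.74 Å, and O9-C6, 1.76 Å, are about the same.

How far have the bonds come? I need a definition for that: the charges are IAO charges and the bond orders are of Wiberg's kind, in the IAO basis, at B3LYP-D3(BJ)/def2-SVP. At C6 I read an O2-C6 bond order of 0.48 at the transition state and an O9-C6 bond order of 0.46. The carbon chain has a C1-C4 bond order of 1.36 and a C4-C5 bond order of 1.34. The two remaining carbon-oxygen bonds have a C5-O9 bond order of 1.41 and an O2-C1 bond order of 1.39.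

O2-C6 has covered 48% of the way to its product bond order, and O9-C6 has covered 53% of the way to its product bond order. The two forming and breaking bonds have made 50% of their change in bond order on average. The calculation also assigns a synchronicity of 0.95 at the transition state. The blind forecast that the transition state would be central holds: this is a central transition state. The path runs in one stage.

Now the energies. Barriers are counted from the minimum at the reactant end of the path; unless something else is named they are given in electronic energy, in the gas phase, at PBE0-D3(BJ)/def2-TZVP//B3LYP-D3(BJ)/def2-SVP. I compare the two ends of the step and find a reaction energy in electronic energy between the minima at the two ends of the path at PBE0-D3(BJ)/def2-TZVP//B3LYP-D3(BJ)/def2-SVP in the gas phase that comes to 1.5 kcal/mol.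

Does a continuum medium move the climb? Going from the gas phase to the SMD (solvation model based on density) continuum model of acetonitrile at B3LYP-D3(BJ)/def2-SVP, in electronic energy, moves the barrier, counted from the reactant at its lowest located minimum, by 0.1 kcal/mol, which counts as about the same. Going from the gas phase to the SMD (solvation model based on density) continuum model of toluene at B3LYP-D3(BJ)/def2-SVP, in electronic energy, moves the barrier, counted from the reactant at its lowest located minimum, by 0.1 kcal/mol, which counts as about the same.

Last comes the height itself. On the geometries optimised at B3LYP-D3(BJ)/def2-SVP, the saddle point's and those of the minima on both sides, the barrier in electronic energy above the minimum at the reactant end of the path in the gas phase comes to 13.1 kcal/mol at B3LYP-D3(BJ)/def2-SVP, 16.8 kcal/mol at M06-2X/6-311+G(d,p), 17.2 kcal/mol at M06-2X/def2-TZVP, 14.9 kcal/mol at ωB97X-D/6-311+G(d,p) and 12.6 kcal/mol at PBE0-D3(BJ)/def2-TZVP.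

The blind forecast of 28.0 kcal/mol for the barrier in electronic energy above the minimum at the reactant end of the path at PBE0-D3(BJ)/def2-TZVP//B3LYP-D3(BJ)/def2-SVP in the gas phase lies 15.4 kcal/mol over the calculated value.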